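Four bonds between labelled atoms are at issue in `FC(F)(F)O[C@H:5]1[CH:4]=[CH:7][O:1]1>>FC(F)(F)O/[CH:5]=[CH:4]/[CH:7]=[O:1]`: O1-C5, O1-C7, C4-C5 and C7-C4. The step drawn here, read from left to right, is a four-electron ring opening of a 2H-oxete.

The reactant holds one ring, a four-membered ring made up of C5, C4, C7 and O1. C5 is the saturated ring carbon and a stereocentre as drawn: it carries one hydrogen, the ring oxygen O1, the ring carbon C4 and, outside the ring, a trifluoromethoxy group, whose oxygen links C5 to a carbon bearing three fluorines. C5 therefore bears two oxygen atoms. C4 and C7 share the double bond of the ring, and each of them carries one hydrogen and no other substituent. O1 is bonded to C5 on one side and to the alkene carbon C7 on the other.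

The single bond O1-C5 breaks, and it is the one bond lost from the drawing. No new bond joins two atoms that were apart in the reactant: the three other changes lie along bonds already present. O1-C7 rises to a double bond, C4-C5 rises to a double bond, and C7-C4 drops to a single bond. The trifluoromethoxy group stays whole on C5, and none of its bonds changes.

The product is an open chain with no ring: C7 is now an aldehyde carbon with O1 as its carbonyl oxygen, and C5, no longer a stereocentre, has a new double bond to C4, drawn with the trifluoromethoxy group and C7 trans to each other.

Geometries from B3LYP-D3(BJ)/def2-SVP; on them electronic energies in the gas phase, barriers from the reactant at its lowest located minimum. From B3LYP-D3(BJ)/def2-SVP to B3LYP-D3(BJ)/def2-TZVP this step's barrier goes from 16.5 kcal/mol to 14.7 kcal/mol: by -1.8 kcal/mol. Its class, 206 steps computed alike, has a median of -1.8 kcal/mol for that change, with eight of ten from -2.4 kcal/mol to -1.3 kcal/mol: this step lies inside that span. Add the class's median to a barrier at B3LYP-D3(BJ)/def2-SVP: in eight of ten or more of these steps the sum lay within 0.6 kcal/mol of the barrier at B3LYP-D3(BJ)/def2-TZVP; on a next step of the class allow for as much. On this step itself 16.5 kcal/mol with the median added gives 14.7 kcal/mol, 0.0 kcal/mol from the 14.7 kcal/mol at B3LYP-D3(BJ)/def2-TZVP: within that allowance.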